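`Fc1cc(F)cc([N+:2]([BH3-:6])=[CH2:8])c1`

H6-C8 and B6-H6 are the two bonds at stake in `Fc1cc(F)cc([N+:2]([BH3-:6])=[CH2:8])c1>>Fc1cc(F)cc([N:2]([BH2:6])[CH3:8])c1`.

As drawn, from left to right, this step is a hydride shift from boron to carbon in the Lewis adduct of a borane and an imine. The step starts from the Lewis adduct of the borane and the imine, and the B-N bond stays; the saddle point and the path are computed here for that adduct alone, in the gas phase.

What happens at these two bonds? H6 passes from B6 to C8: H6-C8 forms and B6-H6 breaks. C8-N2 drops to a single bond in the same step.

What does the reactant carry at its reacting atoms? B6 bears three hydrogens, H6 among them, and a formal negative charge, and its fourth bond goes to N2. N2 bears the formal positive charge and has three partners: B6, C8 through a double bond, and a carbon of a benzene ring. C8 is a methylene end with two hydrogens of its own. The ring has six carbons, and fluorine stands on each of the two positions meta to N2.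

What does the product `[BH2:6][N:2]([CH3:8])c1cc(F)cc(F)c1` carry there? Formal charges are absent from it. B6 bears two hydrogens and has three bonds. C8 is a methyl carbon, with the former H6 as its third hydrogen. N2 has three single bonds as drawn.

A barrier is counted from the reactant at its lowest located minimum; the structures are the gas-phase ones throughout, and a solvent model is laid on them in single-point calculations; all barriers rest on electronic energies from B3LYP-D3(BJ)/def2-SVP. From the gas phase to a conductor-like polarizable continuum model of acetonitrile this step's barrier goes from 25.6 kcal/mol to 28.6 kcal/mol; the shift with the change of medium is +3.0 kcal/mol. With 108 steps of this class counted, the shifts centre on a median of +2.7 kcal/mol, with eight of ten inside +1.9 kcal/mol to +3.3 kcal/mol; this step is one of the counted; it lies within that span. For a further step that belongs to this class, the estimate of the barrier in the conductor-like model of acetonitrile is the value in the gas phase plus 2.7 kcal/mol; the margin on that is 0.8 kcal/mol (so far does the span reach from its median); what the margin covers is the shift's spread among the counted steps, not a model's error. Worked through for this step, 25.6 kcal/mol plus 2.7 kcal/mol equals 28.3 kcal/mol; in the conductor-like model of acetonitrile the calculation finds 28.6 kcal/mol, and that leaves 0.3 kcal/mol, inside the margin; had nothing been added, 3.0 kcal/mol would lie between the two.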